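`C=[C:1]1[N:4]=[C:9]=[CH:7]O[C:3]1=C`

Two bonds do the real work in this step: C3-C7 forms and C3-C1 breaks. The starting material `C=[C:1]1[N:4]=[C:9]=[CH:7]O[C:3]1=C` is a six-membered ring that holds one nitrogen and one oxygen and carries two methylene groups, one on C1 and one on C3. In that ring C3 is tied to C1 on one side and to the oxygen on the other, and C7 is the ring carbon on the other side of the same oxygen. When C3 lets go of C1 and takes hold of C7, the oxygen, C3 and C7 end up as a three-membered ring. What remains of the old ring hangs from C7 as an open chain running through C9 and N4 to C1, drawn with a positive charge on N4 and a negative charge on C9. The product is `C=[C:1]=[N+:4]=[C-:9][CH:7]1O[C:3]1=C`.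

As a bench chemist I ask two plain things of such a ring contraction. How high is the hill between the two structures? And how far does that height depend on the level of theory named beside it?

All three structures, the saddle point and the minimum on either side of it, were optimised at B3LYP-D3(BJ)/def2-SVP, and the other levels are single points on them. A word on conventions is needed here: what follows is electronic energy at B3LYP-D3(BJ)/def2-SVP in the gas phase wherever nothing else is named, with each barrier counted from the minimum at the reactant end of the path.

For the geometry's own level the calculation finds a barrier of 56.6 kcal/mol in electronic energy above the minimum at the reactant end of the path at B3LYP-D3(BJ)/def2-SVP in the gas phase. The product end of the path lies at a 24.1 kcal/mol reaction energy in electronic energy between the minima at the two ends of the path at B3LYP-D3(BJ)/def2-SVP in the gas phase.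

Next comes this level with its dispersion term left out, with a barrier of 56.1 kcal/mol in electronic energy above the minimum at the reactant end of the path at B3LYP/def2-SVP//B3LYP-D3(BJ)/def2-SVP in the gas phase and a 21.2 kcal/mol reaction energy in electronic energy between the minima at the two ends of the path at B3LYP/def2-SVP//B3LYP-D3(BJ)/def2-SVP in the gas phase. As for the share of the correction itself, at B3LYP-D3(BJ)/def2-SVP, in electronic energy, the D3(BJ) dispersion term moves the barrier, counted from the minimum at the reactant end of the path, by 0.5 kcal/mol, which counts as about the same.

The remaining level has a barrier of 58.5 kcal/mol in electronic energy above the minimum at the reactant end of the path at M06-2X/def2-TZVP//B3LYP-D3(BJ)/def2-SVP in the gas phase, alongside a 23.1 kcal/mol reaction energy in electronic energy between the minima at the two ends of the path at M06-2X/def2-TZVP//B3LYP-D3(BJ)/def2-SVP in the gas phase. Set against the geometry's own level, in electronic energy in the gas phase, the change from B3LYP-D3(BJ)/def2-SVP to M06-2X/def2-TZVP//B3LYP-D3(BJ)/def2-SVP raises the barrier, counted from the minimum at the reactant end of the path, by 1.9 kcal/mol.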